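`CC(C)(C)[C:7]1=[CH:8][C@:2]2(Cl)[C:1](=O)[O:5][C@H:9]1[CH:11]=[CH:10]2>>O=[C:1]=[O:5].CC(C)(C)[c:7]1[cH:9][cH:11][cH:10][c:2](Cl)[cH:8]1`

`O=[C:1]1[O:5][C@H:9]2[CH:11]=[CH:10][C@:2]1(Cl)[CH:8]=[C:7]2c1ccco1>>O=[C:1]=[O:5].Cl[c:2]1[cH:10][cH:11][cH:9][c:7](-c2ccco2)[cH:8]1`

Taken from left to right as drawn, the one reaction is a retro-Diels-Alder loss of carbon dioxide from the bicyclic adduct of a 2-pyrone and an alkyne and so is the other.

The single change between the two structures is the group on C7: a tert-butyl group in the tert-butyl member, a 2-furyl group in the 2-furyl member. On the left-hand side of each reaction stands one bicyclic molecule whose bridgeheads are C2, which bears the chlorine, and C9, which bears a hydrogen. Three bridges join them: C8 and C7 linked by a double bond, C10 and C11 linked by a double bond, and the lactone unit of the carbonyl carbon C1 and the ring oxygen O5. On the right-hand side of each reaction stand two molecules: carbon dioxide, which holds C1 and O5, and a benzene ring built from C2, C8, C7, C9, C11 and C10. Two bonds are gone on the right-hand side, C2-C1 and C9-O5. No pair of atoms is bonded there that is unbonded on the left-hand side. C1-O5 rises to a double bond. The ring bonds C2-C8, C2-C10, C9-C7 and C9-C11, drawn single on the left-hand side, gain double-bond character. C7-C8 and C10-C11, drawn double on the left-hand side, are bonds of the benzene ring on the right-hand side.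

The changed group stands on C7 on both sides. C7 holds neither broken bond. It is bonded to C9, which loses O5, and the group therefore stands next to an atom with a broken bond. C8 separates C7 from C2. On the right-hand side the group is a substituent of the benzene ring, with C8 between it and the chlorine-bearing C2.

Only the level changes; the reaction energies stay electronic and in the gas phase; structures are not part of the comparison: reactants and products are those optimised at B3LYP-D3(BJ)/def2-SVP for both levels; two reaction energies within 1.0 kcal/mol of each other are too close to call; otherwise the more negative one is named as the lower; right-hand side less left-hand side, taken between the separate, relaxed molecules of the two sides: that is either member's reaction energy.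

At B3LYP/def2-SVP the reaction energy of the tert-butyl member is -55.5 kcal/mol and that of the 2-furyl member -57.2 kcal/mol: the 2-furyl member is lower in reaction energy by 1.7 kcal/mol.

At B3LYP-D3(BJ)/def2-SVP the tert-butyl member shows a reaction energy of -49.1 kcal/mol, the 2-furyl member one of -51.2 kcal/mol: a difference of 2.1 kcal/mol, and the 2-furyl member lies lower.

Subtracting the tert-butyl member's reaction energy from the 2-furyl member's gives the energy of a formal exchange: the 2-furyl member's reaction forwards, the tert-butyl member's backwards.

Putting B3LYP-D3(BJ)/def2-SVP in place of B3LYP/def2-SVP shifts the tert-butyl member's reaction energy by +6.4 kcal/mol and the 2-furyl member's by +6.0 kcal/mol: the difference goes from -1.7 kcal/mol to -2.1 kcal/mol, a change of 0.4 kcal/mol.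

Within the class (326 counted pairs from 245 reactions), 0.2 kcal/mol is the median size of a difference's change, 5.8 kcal/mol that of a reaction energy's shift; in eight pairs out of ten the change is 0.4 kcal/mol or less; for the 248 pairs that can be ranked at B3LYP/def2-SVP, the ranking at B3LYP-D3(BJ)/def2-SVP is the same in 236, reversed in none and too close to call in 12; that count includes this pair.

If the pair is a new one of this class, take the difference as it stands at B3LYP/def2-SVP and use that value at B3LYP-D3(BJ)/def2-SVP: eight pairs out of ten stay within 0.4 kcal/mol; the ranking is kept in 236 of 248 ranked pairs; for a single reaction energy the median shift is 5.8 kcal/mol, two times the difference's 0.2 kcal/mol or more; the counts compare one setting with the other and give no verdict on either level.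

For this pair the rule is off by 0.4 kcal/mol, a miss within the 0.4 kcal/mol that covers eight pairs in ten; at B3LYP/def2-SVP as at B3LYP-D3(BJ)/def2-SVP, the lower reaction energy belongs to the 2-furyl member.

How often such an estimate holds was counted on some computed cases of the class; for further cases it may hold less often.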